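`CO[C:3]([O:9][CH2:1][C:4](C#N)=[CH2:6])=[CH2:5]`

Notes to self on what the word barrier covers for this rearrangement. Bond bookkeeping comes ahead of any energy: C5-C6 forms and O9-C1 breaks. Alongside, C3-O9 rises to a double bond and C1-C4 rises to a double bond, while C5-C3 drops to a single bond and C4-C6 drops to a single bond. The whole thing happens inside one molecule, `CO[C:3]([O:9][CH2:1][C:4](C#N)=[CH2:6])=[CH2:5]`, which ends as `CO[C:3](=[O:9])[CH2:5][CH2:6][C:4](C#N)=[CH2:1]`. The cyano group stands on C4 and the methoxy group on C3, and both are still there in the product. At the transition state the reacting atoms form a ring of six atoms, with a boat shape.

Open questions for one and the same saddle point: how high is the climb, what happens to the number as the kind of energy changes, and from which minimum is it counted?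

Convention, so I do not mix things up later: energies are given in electronic energy at ωB97M-V/def2-TZVP//B3LYP-D3(BJ)/def2-SVP in the gas phase, unless something else is named, and a barrier is counted from the reactant at its lowest located minimum. With that fixed, the calculation gives a barrier in electronic energy above the reactant at its lowest located minimum at ωB97M-V/def2-TZVP//B3LYP-D3(BJ)/def2-SVP in the gas phase that comes to 22.9 kcal/mol.

Now walk through the kinds of energy one at a time. As for the vibrational ground level, going from electronic energy to electronic energy with zero-point energy at B3LYP-D3(BJ)/def2-SVP in the gas phase moves the barrier, counted from the reactant at its lowest located minimum, by 0.7 kcal/mol, which counts as about the same. The corresponding value is a barrier in electronic energy with zero-point energy above the reactant at its lowest located minimum at ωB97M-V/def2-TZVP//B3LYP-D3(BJ)/def2-SVP in the gas phase that comes to 22.2 kcal/mol.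

The enthalpy of activation is the difference in enthalpy between the transition state and the reactant, meaning the electronic energy plus zero-point and thermal contributions at the chosen temperature. For this step, going from electronic energy to enthalpy at B3LYP-D3(BJ)/def2-SVP in the gas phase lowers the barrier, counted from the reactant at its lowest located minimum, by 1.1 kcal/mol. Computed that way, the molecule faces a barrier in enthalpy above the reactant at its lowest located minimum at ωB97M-V/def2-TZVP//B3LYP-D3(BJ)/def2-SVP in the gas phase that comes to 21.8 kcal/mol.

Next kind: going from electronic energy to free energy (harmonic, 1 atm) at B3LYP-D3(BJ)/def2-SVP in the gas phase moves the barrier, counted from the reactant at its lowest located minimum, by 0.4 kcal/mol, which counts as about the same. What does the handling of the low modes do? With that treatment the saddle point stands at a barrier in free energy (low modes after Grimme, 1 atm) above the reactant at its lowest located minimum at ωB97M-V/def2-TZVP//B3LYP-D3(BJ)/def2-SVP in the gas phase that comes to 22.7 kcal/mol.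

Then the starting point of the count. The path itself ends in a minimum on the reactant side, which is a starting point of its own, and from there the calculation finds a barrier in electronic energy above the minimum at the reactant end of the path at ωB97M-V/def2-TZVP//B3LYP-D3(BJ)/def2-SVP in the gas phase that comes to 21.4 kcal/mol.

Last item, the standard state, where the step comes out with a barrier in free energy (harmonic, 1 M) above the reactant at its lowest located minimum at ωB97M-V/def2-TZVP//B3LYP-D3(BJ)/def2-SVP in the gas phase that comes to 23.3 kcal/mol.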